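Start with the groups in the drawing: `C[C:4]1=[CH:7][S:3][C@H:5]1C1OCCO1>>C/[C:4]([CH:7]=[S:3])=[CH:5]\C1OCCO1`. The step drawn here, read from left to right, is a four-electron ring opening of a 2H-thiete. What do you find on the reacting atoms? C5 is the saturated ring carbon: it carries one hydrogen and a dioxolane ring, attached through the carbon that stands between that ring's two oxygens. Next to it, C4 carries a methyl group. C7 carries one hydrogen, and S3 has no substituent, just its two ring bonds to C5 and C7. The ring of the reactant has four members, S3, C7, C4 and C5, with a double bond between C4 and C7. Which bonds change? S3-C5 breaks, and the ring opens. S3-C7 rises to a double bond, C7-C4 drops to a single bond, and C4-C5 rises to a double bond. What is new in the product? You now have an open chain, with a thioaldehyde group at C7 and a carbon-carbon double bond whose ends, C4 and C5, bear the methyl group and the dioxolane ring.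

On geometries from B3LYP-D3(BJ)/def2-SVP throughout: electronic energies in the gas phase, with barriers from the reactant at its lowest located minimum. Between M06-2X/def2-TZVP and ωB97M-V/def2-TZVP this step's barrier moves by +0.1 kcal/mol: from 30.9 kcal/mol to 31.0 kcal/mol. In its class 106 steps are computed alike, median move 0.0 kcal/mol; eight of ten moves range from -0.2 kcal/mol to +0.6 kcal/mol: this step lies inside that span. The class's median move is small, 0.0 kcal/mol, so it is the allowance that counts; for a next step computed alike, put the ωB97M-V/def2-TZVP barrier at the M06-2X/def2-TZVP barrier plus the class's median, allowance 0.6 kcal/mol: eight of ten or more of the counted steps lay inside. With nothing added this step's barriers at M06-2X/def2-TZVP and at ωB97M-V/def2-TZVP lie 0.1 kcal/mol apart; the sum with the median is 30.9 kcal/mol, 0.1 kcal/mol the distance left: within the allowance. The 106 steps counted include this step.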